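On the six-membered ring of the reactant, `C[C:3]1=[C:5](c2cccc(F)c2)[CH2:6][O:2][S@@:9](=O)[CH2:8]1`, a methyl group sits on C3 and a meta-fluorophenyl group sits on C5, and the ring's one carbon-carbon double bond joins these two carbons. C6 and C8 are methylene carbons. C6 stands next to C5 and is bonded to O2; C8 stands next to C3 and is bonded to S9. S9 is bonded to O2 and C8 and also holds a doubly bonded oxygen outside the ring, and it is drawn as a stereocentre. The ring atoms, in order, are C3, C5, C6, O2, S9 and C8.

What becomes of this ring? As drawn, the reaction is `C[C:3]1=[C:5](c2cccc(F)c2)[CH2:6][O:2][S@@:9](=O)[CH2:8]1>>C[C:3]([C:5](c1cccc(F)c1)=[CH2:6])=[CH2:8].O=[S:9]=[O:2]`. It gives two products, the diene `C=C(C)C(=C)c1cccc(F)c1` and sulfur dioxide, `O=S=O`. The step drawn here, read from left to right, is a retro-hetero-Diels-Alder loss of sulfur dioxide from a sultine to a diene.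

Which bonds are lost? There are two, C8-S9 and C6-O2, and both are single bonds as drawn. Each joins a methylene carbon to a heteroatom of the ring. The O2-S9 link itself stays, and S9 keeps its oxygen from outside the ring, so these three atoms leave as one molecule.

Which of the remaining bonds change their order? C8-C3 rises to a double bond. C5-C6 rises to a double bond. O2-S9 rises to a double bond. C3-C5 drops to a single bond. The drawn structures show no new link between atoms that were apart in the reactant: each bond that gains order already stands in the ring.

Where do the groups end up? The methyl group stays on C3 and the meta-fluorophenyl group stays on C5, and neither group's bond to the ring is among the bonds that change. In the diene, C3 and C5 are therefore the two inner carbons, each bearing one of these groups, while C6 and C8 are the two methylene ends. In sulfur dioxide, S9 bears O2 and the other oxygen.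

What shape does the step take? At the saddle point the reacting atoms form a ring of six atoms, and the shape is exo.

At B3LYP-D3(BJ)/def2-SVP in the gas phase: electronic energies, counted from the minimum at the reactant end of the path; a bond's progress is the share made of its change in Wiberg bond order between the path's two ends. 19.4 kcal/mol up to the saddle point, +6.8 kcal/mol from end to end of the path. At the saddle point C8-S9 measures 2.32 Å (bond order 0.40) and C6-O2 measures 1.96 Å (bond order 0.40). 55%: so far, on the mean, the two breaking bonds have come at the saddle point; over 134 steps of the class, computed alike, the median is 55%, and the middle eight tenths run from 52% to 57%: this step lies inside that span. Halved at the median of their reaction energies, +6.8 kcal/mol, these steps show a median of 54% at the saddle points of the less uphill half and of 56% in the other half: in this class the bonds have come less far at the saddle points of the less uphill steps; this step is of the less uphill half. Taken class by class, 159 classes computed alike: the classes' saddle points lie at a median of 26% in the third with the most downhill median reaction energies (-108.0 kcal/mol to -34.6 kcal/mol), 39% in the middle third, 51% in the third at the uphill end (-9.5 kcal/mol to +38.3 kcal/mol); this step's class, at +6.8 kcal/mol, belongs to the last third; for related steps textbooks know this direction, the more downhill the earlier the saddle point, as the Hammond postulate. A next step of this step's class has 3 points to allow for around the class's median: eight of ten or more of its steps keep within that; less far the less uphill that next step is.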